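Student: What has to change in `CC(C)/[CH:1]=[S+:3]/[O-:8].C[C:2](c1ccoc1)=[CH2:7]>>CC(C)[C@@H:1]1[S:3][O:8][CH2:7][C@@:2]1(C)c1ccoc1`, and how high is the barrier of this step?

Tutor: The bonds to make are C1-C2 and O8-C7, while C1-S3 and C2-C7 each drops to a single bond. As drawn, from left to right, this step is a 1,3-dipolar cycloaddition of a sulfine (a thiocarbonyl oxide) to an alkene. This sulfine has two forms, and this step starts from the one with the larger group on carbon across from the oxygen; its barrier and reaction energy count from that form alone. The sulfine is `CC(C)/[CH:1]=[S+:3]/[O-:8]`: C1 carries one hydrogen and an isopropyl group, and its double bond runs to S3, which bears a formal positive charge and is joined to O8, which bears a formal negative charge. The alkene is `[CH2:7]=[C:2](C)c1ccoc1`: C2 carries a methyl group and a furan ring, bonded through a ring carbon that has no bond to the ring oxygen, and C7 is a terminal methylene carbon. The product `CC(C)[C@@H:1]1[S:3][O:8][CH2:7][C@@:2]1(C)c1ccoc1` is a neutral five-membered ring that runs C1, S3, O8, C7, C2, with C1 and C2 as stereocentres. At the saddle point the reacting atoms form a ring of five atoms, and its shape is endo, with methyl as the reference group. The barriers told here are electronic energies, all at B3LYP-D3(BJ)/def2-SVP; the geometries are those optimised in the gas phase, and a solvent model enters by single-point energies on them; each barrier stands above the separated molecules. In the gas phase this step's barrier is 9.8 kcal/mol; in a conductor-like polarizable continuum model of toluene it is 11.5 kcal/mol, a shift of +1.7 kcal/mol with the change of medium. Looking at all 492 counted steps of this class, the same change of medium shifts the barrier by +1.3 kcal/mol in the median, and by +0.7 kcal/mol to +1.9 kcal/mol in eight of ten; this step is one of the counted; it lies within that span. Should a further step of the class come up, its barrier in the gas phase plus 1.3 kcal/mol stands for the one in the conductor-like model of toluene; the margin on that is 0.6 kcal/mol, the farthest that the span runs from its median; the margin is as wide as the shift scatters in the class and says nothing of a model's accuracy. On the present step 9.8 kcal/mol plus 1.3 kcal/mol comes out at 11.1 kcal/mol, and the calculation in the conductor-like model of toluene has 11.5 kcal/mol, and that leaves 0.4 kcal/mol, inside the margin; had nothing been added, 1.7 kcal/mol would lie between the two. Oxidised sulfur needs a larger basis than def2-SVP. With the geometries unchanged, a better level, ωB97M-V/def2-TZVP, gives this step a gas-phase barrier of 21.7 kcal/mol.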